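Given `CC[C:7](C)=[N+:1]=[N-:2].FC(F)(F)[C:4]#[CH:8]>>CC[C@@:7]1(C)[N:1]=[N:2][CH:8]=[C:4]1C(F)(F)F`, which bonds have to be made and which have to be broken?

The step drawn here, read from left to right, is a 1,3-dipolar cycloaddition of a diazo compound to an alkyne.

Start with the two bonds that have to be made. C7-C4 forms between the carbon of the diazo compound and one carbon of the alkyne, and N2-C8 forms between the terminal nitrogen and the other alkyne carbon. No bond is lost outright. C7-N1, a double bond in the diazo compound, drops to a single bond. C4-C8, a triple bond in the alkyne, is drawn as a double bond in the product.

Now look at what each reacting atom bears. In the diazo compound, C7 bears a methyl group and an ethyl group, N1 is drawn with the positive charge, and N2 with the negative one. In the alkyne, C4 bears the trifluoromethyl group and C8 bears the one hydrogen. The product is drawn with no formal charge. Its ring has five atoms, in the order C7, N1, N2, C8, C4. In that ring, C7 bears four different groups: methyl, ethyl, N1 and C4. The drawing gives one configuration at this carbon.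

Every barrier here is an electronic energy at B3LYP-D3(BJ)/def2-SVP; a solvent model enters by single points alone, on the geometries optimised in the gas phase; the zero of every barrier is the separated molecules. In a conductor-like polarizable continuum model of acetonitrile this step's barrier is 3.5 kcal/mol; in the SMD (solvation model based on density) continuum model of acetonitrile it is 3.2 kcal/mol, a shift of -0.3 kcal/mol with the change of model. In the class as counted, 520 steps, eight of ten shifts lie from -1.3 kcal/mol to -0.2 kcal/mol, around a median of -0.8 kcal/mol; this step is one of the counted; it lies within that span. If a further step of this class is in question, the barrier in the conductor-like model of acetonitrile less 0.8 kcal/mol serves as the estimate of the one in the SMD model of acetonitrile; that estimate has a margin of 0.6 kcal/mol, the farthest that the span runs from its median; the margin tells how well the one model's barrier can stand in for the other's, nothing on either model's accuracy; with 0.6 kcal/mol of margin on 0.8 kcal/mol, eight cases of ten share the sign of the shift, while its size runs from -1.3 kcal/mol to -0.2 kcal/mol. Carried out on this step, the rule gives 3.5 kcal/mol less 0.8 kcal/mol, that is 2.7 kcal/mol; computed in the SMD model of acetonitrile, the barrier is 3.2 kcal/mol, so that 0.5 kcal/mol lies between the two, inside the margin; with nothing taken off the gap would be 0.3 kcal/mol: on this step the rule does worse than leaving the barrier as it is.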